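Two starting materials, four ways to join them: every path here begins from the same pair, `CC[c:4]1o[cH:9][cH:8][cH:2]1` and `FC[CH:7]=[O:3]`. In the ring, C4 carries the ethyl group and C9 carries a hydrogen, and these two carbons flank the ring oxygen. On the aldehyde, C7 is the carbonyl carbon with the fluoromethyl group, and O3 is its oxygen. Both ends of that carbonyl have to land on C4 and C9, and there are two ways to pair them up. On the meta paths, C9-C7 and C4-O3 form, as drawn for the endo meta path: `CC[c:4]1o[cH:9][cH:8][cH:2]1.FC[CH:7]=[O:3]>>CC[C@@:4]12O[C@@H:9]([CH:8]=[CH:2]1)[C@@H:7](CF)[O:3]2`. On the ortho paths, C4-C7 and C9-O3 form, as drawn for the endo ortho path: `CC[c:4]1o[cH:9][cH:8][cH:2]1.FC[CH:7]=[O:3]>>CC[C@@:4]12O[C@@H:9]([CH:8]=[CH:2]1)[O:3][C@H:7]2CF`. So on the ortho paths the aldehyde carbon joins the ring carbon with the ethyl group, and on the meta paths it joins the other one, C9.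

Each pairing comes under two names, endo and exo. These make the same bonds and give products that differ only in their stereocentres. In every case C7-O3 drops to a single bond, C9-C8 and C2-C4 drop to single bonds, and C8-C2 rises to a double bond. At the transition state, the reacting atoms form a ring of six atoms on all four paths.

That leaves plain questions for anyone planning this reaction. Which pairing has the smaller barrier? Does endo or exo make any difference? In what comes, the bond orders are of Wiberg's kind, in the IAO basis, at B3LYP-D3(BJ)/def2-SVP. How far has each new bond come at the transition state?

Taking the paths in turn, the optimised structures show C9-C7 at 1.85 Å and C4-O3 at 2.04 Å at the transition state of the endo meta path. On average the two forming bonds stand at 51% of their change in bond order. The other pairing, under the endo name, has C4-C7 at 1.88 Å and C9-O3 at 1.99 Å at the transition state of the endo ortho path, and on average the two forming bonds stand at 52% of their change in bond order. Now the exo pair. Here the computed geometry brings C9-C7 at 1.85 Å and C4-O3 at 2.06 Å at the transition state of the exo meta path, and on average the two forming bonds stand at 50% of their change in bond order. The remaining path shows C4-C7 at 1.91 Å and C9-O3 at 2.00 Å at the transition state of the exo ortho path, and on average the two forming bonds stand at 51% of their change in bond order. The transition state is central in all four paths.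

Now the energies. The setting, unless another is named: electronic energy, ωB97M-V/def2-TZVP//B3LYP-D3(BJ)/def2-SVP, the gas phase, with a barrier measured from the separated molecules. Side by side, in rising order of the barrier in electronic energy above the separated molecules at ωB97M-V/def2-TZVP//B3LYP-D3(BJ)/def2-SVP in the gas phase: the endo meta path, 17.7 kcal/mol, and the exo meta path, 17.8 kcal/mol, about the same; the endo ortho path, 20.2 kcal/mol; the exo ortho path, 21.7 kcal/mol. Within the endo name, the barrier in electronic energy above the separated molecules at ωB97M-V/def2-TZVP//B3LYP-D3(BJ)/def2-SVP in the gas phase of the endo meta path lies 2.5 kcal/mol below that of the endo ortho path. For the two meta paths, the barrier in electronic energy above the separated molecules at ωB97M-V/def2-TZVP//B3LYP-D3(BJ)/def2-SVP in the gas phase of the endo meta path and that of the exo meta path lie 0.1 kcal/mol apart, which counts as about the same. The endo meta path and the exo meta path lie too close to name a winner.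

What sets the transition states apart? As for how evenly the two new bonds form, in rising order of the synchronicity at the transition state: the exo meta path, 0.73, and the endo meta path, 0.74, about the same; the endo ortho path, 0.80, and the exo ortho path, 0.80, about the same. Which new bond has come further on each meta path? At the transition state of the endo meta path, C9-C7 is further along than C4-O3. At the transition state of the exo meta path, C4-O3 is less advanced than C9-C7.

Now the products, where the calculation comes to a reaction energy of -3.3 kcal/mol in electronic energy between the separate, relaxed molecules of the two sides at ωB97M-V/def2-TZVP//B3LYP-D3(BJ)/def2-SVP in the gas phase on the endo meta path. Alongside it stands a reaction energy of -1.9 kcal/mol in electronic energy between the separate, relaxed molecules of the two sides at ωB97M-V/def2-TZVP//B3LYP-D3(BJ)/def2-SVP in the gas phase on the endo ortho path. The exo pair brings a reaction energy of -4.6 kcal/mol in electronic energy between the separate, relaxed molecules of the two sides at ωB97M-V/def2-TZVP//B3LYP-D3(BJ)/def2-SVP in the gas phase on the exo meta path. Beside that stands a reaction energy of -2.5 kcal/mol in electronic energy between the separate, relaxed molecules of the two sides at ωB97M-V/def2-TZVP//B3LYP-D3(BJ)/def2-SVP in the gas phase on the exo ortho path.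

Does the reaction energy go along with the barrier here?

Among the four paths, in every pair that differs in both, the lower barrier in electronic energy above the separated molecules at ωB97M-V/def2-TZVP//B3LYP-D3(BJ)/def2-SVP in the gas phase goes with the lower reaction energy between the separate, relaxed molecules of the two sides; in two further pairs the barrier differs though the reaction energy does not.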